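How high is the barrier on each of the two ways that `[H]/N=[C:3](\[C:6](C)=O)[C:1]([NH2:9])=[O:4]` can rearrange, and how do the two transition states compare?

Start with what the drawing gives you. C3 is an imine carbon: it carries the imine nitrogen with its hydrogen, and two carbonyl carbons sit on it. One of these is C6, the carbon of an acetyl group, which bears a methyl group and its own oxygen. The other is C1, the carbon of an amide, which bears the oxygen O4 and the amino nitrogen N9. Both paths begin from this one molecule, and neither needs a partner.

Path 1 is `[H]/N=[C:3](\C(C)=O)[C:1](=[O:4])[NH2:9]>>[O+:4]#[C-:1].[H]/N=[C:3](\C(C)=O)[NH2:9]`. Here C1 and O4 leave as carbon monoxide, `[C-:1]#[O+:4]`, and the amino group ends up on C3, in `[H]/N=[C:3](/[NH2:9])C(C)=O`. C1-C3 breaks, C1-N9 breaks, and C3-N9 forms. Three of the reacting atoms form a ring at the transition state, and a bond that changes lies outside that ring.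

Path 2 is `[H]/N=[C:3](/[C:1](N)=[O:4])[C:6](C)=O>>C[C:6](=O)[O:4][C:1](N)=[C:3]=N`. Here the acetyl group moves from C3 to O4, and one molecule comes out, `C[C:6](=O)[O:4][C:1](N)=[C:3]=N`. C3-C6 breaks and C6-O4 forms, while C1-C3 rises to a double bond and C1-O4 drops to a single bond. The reacting atoms form a ring of four atoms at this transition state.

What would one expect from these structures alone? The forecaster reasoned that path 1 would break a strong carbon-nitrogen bond and a strong carbon-carbon bond at once. It thought that the amino nitrogen would have to bridge two carbons at the saddle point. The forecaster argued that this nitrogen would be a poor migrating group because its lone pair would be tied up with the carbonyl. The forecaster judged that the electrophilic acetyl carbon would be a good match for the lone pairs of the amide oxygen. It reasoned that the amino group would feed electron density toward C3 as that carbon departed. The forecaster expected that path 2 would have the lower barrier, and it guessed a definite size for the gap between the two paths.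

Unless something else is named, an energy here is an electronic energy at ωB97M-V/def2-TZVP on geometries from B3LYP-D3(BJ)/def2-SVP in the gas phase, and a barrier is counted from the minimum at the reactant end of the path. Take the order of the two paths: the blind forecast that path 2 would have the lower barrier holds: the barrier in electronic energy above the minimum at the reactant end of the path at ωB97M-V/def2-TZVP//B3LYP-D3(BJ)/def2-SVP in the gas phase on path 2, 62.5 kcal/mol, is lower than that on path 1, 93.4 kcal/mol. The blind forecast of 15.0 kcal/mol for the gap by which path 2 would lie below the other, both barriers taken in electronic energy above the minimum at the reactant end of the path at ωB97M-V/def2-TZVP//B3LYP-D3(BJ)/def2-SVP in the gas phase, came out 15.9 kcal/mol too small.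

Now walk along each path to its saddle point. By bond order is meant the Wiberg bond order in the IAO basis, at B3LYP-D3(BJ)/def2-SVP. On path 1 the bond being made is C3-N9: C3-N9 has made 55% of its change in bond order at the transition state of path 1. Then come the two bonds at C1 that break: C1-C3 has made 36% of its change in bond order, and C1-N9 has made 40% of its change in bond order. The three forming and breaking bonds have made 44% of their change in bond order on average, and the transition state of path 1 is central.

Path 2 has its own pair of bonds to look at, C6-O4 and C3-C6: C6-O4 has made 70% of its change in bond order at the transition state of path 2, and C3-C6 has made 84% of its change in bond order. The two forming and breaking bonds have made 77% of their change in bond order on average, and the transition state of path 2 is late.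

Now set the two paths side by side. Path 2 is favoured over path 1, of the paths computed: the barrier in electronic energy above the minimum at the reactant end of the path at ωB97M-V/def2-TZVP//B3LYP-D3(BJ)/def2-SVP in the gas phase of path 2 lies 30.9 kcal/mol below that of path 1.

How evenly do the changing bonds move at each saddle point? The synchronicity at the transition state of path 1, 0.87, and that at the transition state of path 2, 0.91, are about the same.

Look at the product end of the two paths as well: the reaction energy in electronic energy between the minima at the two ends of the path at ωB97M-V/def2-TZVP//B3LYP-D3(BJ)/def2-SVP in the gas phase on path 1, 11.8 kcal/mol, is lower than that on path 2, 38.9 kcal/mol.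

One last pair of numbers lets you see how the gap depends on the method: path 1 has a barrier on path 1 of 94.2 kcal/mol in electronic energy above the minimum at the reactant end of the path at B3LYP-D3(BJ)/def2-SVP in the gas phase, and path 2 has a barrier on path 2 of 64.4 kcal/mol in electronic energy above the minimum at the reactant end of the path at B3LYP-D3(BJ)/def2-SVP in the gas phase.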